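`[NH:7]=[NH+:1][NH-:9].CO[C:2]#[CH:5]`

I start with the bonds: N7-C5 and N9-C2 have to be made in `[NH:7]=[NH+:1][NH-:9].CO[C:2]#[CH:5]>>CO[C:2]1=[CH:5][NH:7][NH:1][NH:9]1`. No bond has to break outright. N7-N1 drops to a single bond. C5-C2 goes from a triple bond to a double bond. N1 carries the positive charge and N9 the negative one, and the product shows neither. The methoxy group stands on C2, so N9 ends up bonded to the carbon that bears it, and N7 to the carbon that bears hydrogen. The ring in the product holds five atoms: C2, C5, N7, N1 and N9. As drawn, from left to right, this step is a 1,3-dipolar cycloaddition of an azimine to an alkyne.

That settles the drawing. Now the barrier. I have three questions. How high is the saddle point? From where do I count it? What do the level and the medium do to the number?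

I need a convention ahead of any number: energies are given in electronic energy at ωB97M-V/def2-TZVP//B3LYP-D3(BJ)/def2-SVP in the gas phase, unless something else is named, and a barrier is counted from the separated molecules. So I commit to one number. The saddle point of this step has a 14.1 kcal/mol barrier in electronic energy above the separated molecules at ωB97M-V/def2-TZVP//B3LYP-D3(BJ)/def2-SVP in the gas phase.

That is one count. The two partners also form a complex, and that minimum is a starting point of its own. The same saddle point has a 20.2 kcal/mol barrier in electronic energy above the complex of the two partners at ωB97M-V/def2-TZVP//B3LYP-D3(BJ)/def2-SVP in the gas phase. Two zeros now stand beside one saddle point. How far apart do they lie on the geometry's own level? Counted from the complex of the two partners the barrier in electronic energy at B3LYP-D3(BJ)/def2-SVP in the gas phase is 8.1 kcal/mol higher than counted from the separated molecules. Keep basis-set superposition in mind: with a double-zeta basis, partners that sit close use each other's basis functions, so the complex and the saddle point both come out a few kcal/mol too low relative to the separated molecules.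

Next I hold the geometries fixed and change the level. What does each level give for this saddle point? On the geometries optimised at B3LYP-D3(BJ)/def2-SVP, the saddle point's and those of the minima on both sides, the barrier in electronic energy above the separated molecules in the gas phase comes to 10.5 kcal/mol at B3LYP-D3(BJ)/def2-SVP, 15.5 kcal/mol at ωB97X-D/6-311+G(d,p), 12.9 kcal/mol at ωB97X-D/def2-SVP, 16.8 kcal/mol at ωB97X-D/def2-TZVP and 14.1 kcal/mol at ωB97M-V/def2-TZVP.

I go through the shifts one at a time, each against the level of the geometry. Set against B3LYP-D3(BJ)/def2-SVP, ωB97X-D/def2-SVP//B3LYP-D3(BJ)/def2-SVP raises the barrier, counted from the separated molecules, by 2.5 kcal/mol, both in electronic energy in the gas phase. Next, set against B3LYP-D3(BJ)/def2-SVP, ωB97X-D/6-311+G(d,p)//B3LYP-D3(BJ)/def2-SVP raises the barrier, counted from the separated molecules, by 5.1 kcal/mol, both in electronic energy in the gas phase. Then, set against B3LYP-D3(BJ)/def2-SVP, ωB97X-D/def2-TZVP//B3LYP-D3(BJ)/def2-SVP raises the barrier, counted from the separated molecules, by 6.3 kcal/mol, both in electronic energy in the gas phase.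

One setting remains, the medium. What does a continuum around the molecules do to the barrier? I take the two solvents in turn, two models each. For the first solvent, going from the gas phase to a conductor-like polarizable continuum model of acetonitrile at B3LYP-D3(BJ)/def2-SVP, in electronic energy, raises the barrier, counted from the separated molecules, by 2.8 kcal/mol. With its second model, going from the gas phase to the SMD (solvation model based on density) continuum model of acetonitrile at B3LYP-D3(BJ)/def2-SVP, in electronic energy, raises the barrier, counted from the separated molecules, by 1.4 kcal/mol. For the other solvent, going from the gas phase to a conductor-like polarizable continuum model of toluene at B3LYP-D3(BJ)/def2-SVP, in electronic energy, raises the barrier, counted from the separated molecules, by 1.6 kcal/mol. With its second model, going from the gas phase to the SMD (solvation model based on density) continuum model of toluene at B3LYP-D3(BJ)/def2-SVP, in electronic energy, moves the barrier, counted from the separated molecules, by 0.0 kcal/mol, which counts as about the same.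

That leaves the other end of the path, the closed ring. The step has a reaction energy in electronic energy between the minima at the two ends of the path at ωB97M-V/def2-TZVP//B3LYP-D3(BJ)/def2-SVP in the gas phase that comes to -51.1 kcal/mol. The calculation adds a reaction energy in electronic energy between the minima at the two ends of the path at B3LYP-D3(BJ)/def2-SVP in the gas phase that comes to -46.4 kcal/mol.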